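`CCC[C:9](=[O:8])[CH:4]=[C:6]=[O:5].C[C:7]#[CH:10]`

A propyl chain sits on C9, which also carries O8 as a carbonyl oxygen and is joined to C4. C4 bears a hydrogen and is doubly bonded to the ketene carbon C6, which ends in O5. In the alkyne partner, a methyl group sits on C7 and a hydrogen on C10, and C7-C10 is a triple bond. The reaction as drawn is `CCC[C:9](=[O:8])[CH:4]=[C:6]=[O:5].C[C:7]#[CH:10]>>CCC[c:9]1[o:8][c:7](C)[cH:10][c:6](=[O:5])[cH:4]1`.

The step drawn here, read from left to right, is a [4+2] cycloaddition of an alpha-oxoketene with an alkyne to a 4H-pyran-4-one.

Two new bonds form, O8-C7 and C6-C10. The product holds a six-membered ring. In it O8 is the ring oxygen between C9 and C7, the propyl chain stays on C9, the methyl group stays on C7, and O5 stays on C6 as a carbonyl oxygen.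

Which bond should form first? The forecaster reasoned that the strongly electrophilic carbon C6 would be attacked by C10 as the more nucleophilic end of the alkyne. O8 should then swing in to close onto C7, so the oxygen-carbon bond was expected to lag behind the carbon-carbon one. The forecaster judged that this closure would leave no genuine intermediate, so the path should have a single stage. The forecaster reasoned that an unactivated alkyne would be a poor partner, but the electrophilic ketene carbon should lower the barrier. The oxygen-carbon bond should be barely started at the saddle point and the carbon-carbon bond only partly made, yet the forecaster concluded that the transition state would be central.

What follows is electronic energy at B3LYP-D3(BJ)/def2-SVP in the gas phase wherever nothing else is named, with each barrier counted from the complex of the two partners. The bond orders are of Wiberg's kind, in the IAO basis and the charges are IAO charges.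

The calculation now takes over, from the reactant end. For O8-C7 and C6-C10, at 24% of the stretch of the path in which the bonds change the electronic energy at B3LYP-D3(BJ)/def2-SVP in the gas phase is 17.9 kcal/mol above the complex of the two partners, with O8-C7 at 2.36 Å (bond order 0.09), C6-C10 at 2.12 Å (0.28).

Where does the transition state lie? The transition state comes at 31% of the stretch of the path in which the bonds change. The blind forecast that the transition state would be central does not hold: judged by how far the bond changes have come at the transition state, 24% on average (under 40% early, over 60% late), the transition state is early; the per cent of the stretch says where it lies on the way, which is another measure.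

How high is the barrier? The calculation gives a 24.4 kcal/mol barrier in electronic energy above the complex of the two partners at ωB97M-V/def2-TZVP//B3LYP-D3(BJ)/def2-SVP in the gas phase. Beside it stands an 18.5 kcal/mol barrier in electronic energy above the complex of the two partners at B3LYP-D3(BJ)/def2-SVP in the gas phase. The blind forecast of 25.0 kcal/mol for the barrier in electronic energy above the complex of the two partners at B3LYP-D3(BJ)/def2-SVP in the gas phase came out 6.5 kcal/mol too high.

Do the two bonds change together or one after the other? The blind forecast that C6-C10 would change before O8-C7 along the path holds: along the path C6-C10 changes before O8-C7. C6-C10 is half changed at 41% of the stretch of the path in which the bonds change, and O8-C7 is half changed at 62% of that stretch.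

How many stages does the path have? The blind forecast that the path would run in one stage holds: the path has a single stage.

Back to O8-C7 and C6-C10 once more: at 99% of the stretch of the path in which the bonds change the electronic energy at B3LYP-D3(BJ)/def2-SVP in the gas phase is 41.1 kcal/mol below the complex of the two partners, with O8-C7 at 1.48 Å (bond order 0.97), C6-C10 at 1.50 Å (1.03).

The point at 99% of that stretch is not the path's end: its energy stands 16.2 kcal/mol above the minimum at the product end of the path. The whole path has a reaction energy of -57.3 kcal/mol in electronic energy between the minima at the two ends of the path at B3LYP-D3(BJ)/def2-SVP in the gas phase.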